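Let us look at what sits on the reacting atoms in `C/[C:6](c1cccc(F)c1)=[S+:8]\[O-:1]`: C6 carries a methyl group and a 3-fluorophenyl ring, and it is double-bonded to S8, which carries O1. Across from it we draw `FC(F)(F)[C:7]#[CH:9]`, a terminal alkyne in which C7 bears the trifluoromethyl group. In the second member, `C/[C:6](C1OCCO1)=[S+:8]\[O-:1]`, a 1,3-dioxolan-2-yl group stands on C6 in place of the aryl ring. We write the whole step as `C/[C:6](c1cccc(F)c1)=[S+:8]\[O-:1].FC(F)(F)[C:7]#[CH:9]>>C[C@:6]1(c2cccc(F)c2)[S:8][O:1][C:7](C(F)(F)F)=[CH:9]1`. C6-C9 forms and O1-C7 forms, and a ring of five atoms closes. The group we vary sits on C6, an atom that gains a bond.

The forecaster pictured the dipole pushing density toward the electron-poor alkyne. It reasoned that positive character would build at C6. The forecaster argued that the 3-fluorophenyl ring would delocalize that charge and raise the dipole's reactive orbital. The forecaster expected the 1,3-dioxolan-2-yl group to lower that orbital and to offer no such delocalization. It concluded that the 3-fluorophenyl member would have the lower barrier, and it guessed a size for the gap.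

For the energies on our board, the level is ωB97M-V/def2-TZVP//B3LYP-D3(BJ)/def2-SVP in the gas phase and the energies are given in electronic energy, unless something else is named; a barrier is counted from the separated molecules. The blind forecast that the 3-fluorophenyl member would have the lower barrier holds: the barrier in electronic energy above the separated molecules at ωB97M-V/def2-TZVP//B3LYP-D3(BJ)/def2-SVP in the gas phase for the 3-fluorophenyl member, 19.4 kcal/mol, is lower than that for the 1,3-dioxolan-2-yl member, 20.6 kcal/mol. In the calculation, the barrier in electronic energy above the separated molecules at ωB97M-V/def2-TZVP//B3LYP-D3(BJ)/def2-SVP in the gas phase of the 3-fluorophenyl member lies 1.2 kcal/mol below that of the 1,3-dioxolan-2-yl member. As for the size of that gap, the blind forecast of 2.0 kcal/mol for the gap by which the 3-fluorophenyl member would lie below the other, both barriers taken in electronic energy above the separated molecules at ωB97M-V/def2-TZVP//B3LYP-D3(BJ)/def2-SVP in the gas phase, came out 0.8 kcal/mol too large, which counts as a hit.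

Now we turn to each member's transition state. The varied group stands on C6. The next bond to ask about is C6-C9. C6-C9 at the transition state of the 1,3-dioxolan-2-yl member, 2.21 Å, is shorter than that bond at the transition state of the 3-fluorophenyl member, 2.25 Å. At the other end of the forming ring we look at O1-C7. We find O1-C7 measuring 2.09 Å at the transition state of the 3-fluorophenyl member, and beside it O1-C7 measuring 2.12 Å at the transition state of the 1,3-dioxolan-2-yl member.

How far have the bonds come? We need a convention for that: bond orders are Wiberg bond orders in the IAO basis, at B3LYP-D3(BJ)/def2-SVP. The mean share of their change in bond order that the two forming bonds have made at the transition state of the 1,3-dioxolan-2-yl member, 30%, and that at the transition state of the 3-fluorophenyl member, 30%, are about the same. The transition state is early in both members. And how evenly do the two forming bonds change? We find a synchronicity of 0.94 at the transition state of the 3-fluorophenyl member, and next to it a synchronicity of 0.89 at the transition state of the 1,3-dioxolan-2-yl member.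

Where does the step end? The reaction energy in electronic energy between the separate, relaxed molecules of the two sides at ωB97M-V/def2-TZVP//B3LYP-D3(BJ)/def2-SVP in the gas phase for the 3-fluorophenyl member, -51.8 kcal/mol, is higher than that for the 1,3-dioxolan-2-yl member, -56.9 kcal/mol. One more pair of barriers goes on the board. The barrier in electronic energy above the separated molecules at B3LYP-D3(BJ)/def2-SVP in the gas phase for the 1,3-dioxolan-2-yl member, 10.7 kcal/mol, and that for the 3-fluorophenyl member, 10.5 kcal/mol, are about the same.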